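`CC(C)/[CH:4]=[S+:2]/[O-:9].C/[CH:1]=[CH:3]/c1ccco1>>CC(C)[C@@H:4]1[S:2][O:9][C@@H:1](C)[C@@H:3]1c1ccco1`

`CC(C)/[CH:4]=[S+:2]/[O-:9].C/[CH:1]=[CH:3]/C(F)(F)F>>CC(C)[C@H:4]1[S:2][O:9][C@H:1](C)[C@H:3]1C(F)(F)F`

The two reactions drawn here belong to one class: read from left to right, each is a 1,3-dipolar cycloaddition of a sulfine (a thiocarbonyl oxide) to an alkene.

The single change between the two structures stands on C3 of the alkene: the 2-furyl member carries there a furan ring, joined through the ring carbon next to the ring oxygen, and the trifluoromethyl member carries a trifluoromethyl group. The rest of the two drawings is identical. The sulfine is one and the same molecule in both reactions: a chain of C4, S2 and O9, with an isopropyl group and a hydrogen on C4, a formal positive charge on S2 and a formal negative charge on O9. In each alkene, C1 and C3 are joined by the double bond, and C1 bears a methyl group. In both reactions two bonds form, C4-C3 and O9-C1. The C3-C1 double bond drops to a single bond, and the C4-S2 double bond drops to a single bond as well. No link between two atoms is lost. The changed group sits directly on C3, an atom that gains a bond. Each product is a saturated ring of five atoms, C4, S2, O9, C1 and C3, with the isopropyl group on C4, the methyl group on C1, and the furan ring or the trifluoromethyl group on C3.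

No structure is optimised anew for either level: the geometries are those of B3LYP-D3(BJ)/def2-SVP; a gap is called only where it is larger than 1.0 kcal/mol; for either member a barrier is the height above the separated molecules; electronic energy and the gas phase apply to every barrier here. The barriers at M06-2X/def2-TZVP are 16.4 kcal/mol for the 2-furyl member and 17.9 kcal/mol for the trifluoromethyl member; between the two lies a gap of 1.5 kcal/mol, the 2-furyl member being the lower. The 2-furyl member comes to a barrier of 16.3 kcal/mol at ωB97M-V/def2-TZVP, the trifluoromethyl member to one of 17.9 kcal/mol; the 2-furyl member's is the lower by 1.6 kcal/mol. Going from M06-2X/def2-TZVP to ωB97M-V/def2-TZVP, the barrier of the 2-furyl member moves by -0.1 kcal/mol, that of the trifluoromethyl member by 0.0 kcal/mol; the trifluoromethyl member's barrier less the 2-furyl member's makes a gap of +1.5 kcal/mol before the change and of +1.6 kcal/mol after, a move of 0.1 kcal/mol. Across 481 counted pairs of 378 reactions in this class, the median size of a barrier's move is 0.3 kcal/mol, that of a gap's move 0.2 kcal/mol; 0.4 kcal/mol or less is the move of eight gaps in ten; 337 of the pairs have a gap that is called at M06-2X/def2-TZVP: at ωB97M-V/def2-TZVP the order is kept in 320 of these, turned round in none and too close to call in 17; the count takes in this pair too. Should a further pair of this class come up, the gap at ωB97M-V/def2-TZVP is estimated as the gap at M06-2X/def2-TZVP, plus or minus 0.4 kcal/mol in eight cases of ten; the barriers themselves move somewhat further: 0.3 kcal/mol in the median against 0.2 kcal/mol, less than twice as far; how true either level is lies outside these numbers. This pair's gap moves by 0.1 kcal/mol, within the allowance of 0.4 kcal/mol; the 2-furyl member has the lower barrier at M06-2X/def2-TZVP and at ωB97M-V/def2-TZVP alike: the order holds.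

How often such an estimate holds was counted on some computed cases of the class; for further cases it may hold less often.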